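`C[C:3]#[N+:6][O-:9].CN(c1ccccc1)[C:2]#[N:1]`

The bonds to be made are C3-N1 and O9-C2, in `C[C:3]#[N+:6][O-:9].CN(c1ccccc1)[C:2]#[N:1]>>CN(c1ccccc1)[c:2]1[o:9][n:6][c:3](C)[n:1]1`. As drawn, from left to right, this step is a 1,3-dipolar cycloaddition of a nitrile oxide to a nitrile.

Which atoms meet which? C3 carries the methyl group and, as drawn, a triple bond to N6. N6 bears the formal positive charge, and O9, bound to it, bears the formal negative one. In the second molecule C2 has a triple bond to N1 and a single bond to a nitrogen that carries a methyl and a phenyl group. C3 meets N1 and O9 meets C2, so a ring of five atoms closes, running C2, O9, N6, C3, N1. The methyl group stays on C3 and the substituted nitrogen stays on C2. Nothing leaves: every atom of both molecules stands in the product.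

How high is the saddle point between these two molecules and that ring? Barriers are counted from the separated molecules; unless something else is named they are given in electronic energy, in the gas phase, at ωB97M-V/def2-TZVP//B3LYP-D3(BJ)/def2-SVP. The saddle point of this step carries a barrier of 12.0 kcal/mol in electronic energy above the separated molecules at ωB97M-V/def2-TZVP//B3LYP-D3(BJ)/def2-SVP in the gas phase.

Is that height a single number, once the method for the energy changes and the structures stay as they are? Keeping the structures of the saddle point and of the minima on both sides as B3LYP-D3(BJ)/def2-SVP gave them, the barrier in electronic energy above the separated molecules in the gas phase is 8.6 kcal/mol at B3LYP-D3(BJ)/def2-SVP, 12.2 kcal/mol at M06-2X/6-31G(d), 15.1 kcal/mol at M06-2X/def2-TZVP and 12.0 kcal/mol at ωB97M-V/def2-TZVP.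

What does each change of method amount to, counted from the level that produced the geometries? In the first comparison, going from B3LYP-D3(BJ)/def2-SVP to M06-2X/6-31G(d)//B3LYP-D3(BJ)/def2-SVP, in electronic energy in the gas phase, raises the barrier, counted from the separated molecules, by 3.6 kcal/mol. In the second, going from B3LYP-D3(BJ)/def2-SVP to M06-2X/def2-TZVP//B3LYP-D3(BJ)/def2-SVP, in electronic energy in the gas phase, raises the barrier, counted from the separated molecules, by 6.5 kcal/mol.

One question on the height remains: what happens to it once a continuum surrounds the molecules? The calculation treats two solvents, each with two models. For the first solvent, going from the gas phase to a conductor-like polarizable continuum model of toluene at B3LYP-D3(BJ)/def2-SVP, in electronic energy, raises the barrier, counted from the separated molecules, by 2.9 kcal/mol. With the other model of that solvent, going from the gas phase to the SMD (solvation model based on density) continuum model of toluene at B3LYP-D3(BJ)/def2-SVP, in electronic energy, raises the barrier, counted from the separated molecules, by 3.5 kcal/mol. For the second solvent, going from the gas phase to a conductor-like polarizable continuum model of acetonitrile at B3LYP-D3(BJ)/def2-SVP, in electronic energy, raises the barrier, counted from the separated molecules, by 5.5 kcal/mol. With its other model, going from the gas phase to the SMD (solvation model based on density) continuum model of acetonitrile at B3LYP-D3(BJ)/def2-SVP, in electronic energy, raises the barrier, counted from the separated molecules, by 5.6 kcal/mol.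

Where does the step lead, once the ring has closed? The step has a -51.2 kcal/mol reaction energy in electronic energy between the minima at the two ends of the path at B3LYP-D3(BJ)/def2-SVP in the gas phase. It also has a -57.3 kcal/mol reaction energy in electronic energy between the minima at the two ends of the path at ωB97M-V/def2-TZVP//B3LYP-D3(BJ)/def2-SVP in the gas phase.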